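We start at the reactant end of the path, with the two molecules on the board and every bond as drawn: `Fc1ccccc1-[c:5]1nc[cH:8][n:4][n:7]1.C1CC1[C:9]#[CH:6]>>Fc1ccccc1-[c:5]1nc[cH:8][c:9](C2CC2)[cH:6]1.[N:4]#[N:7]`. Let us read the left side slowly. The first molecule has a six-membered ring with three nitrogen atoms in it, and a fluorophenyl group is attached to that ring. The second is a terminal alkyne with a cyclopropyl group on one carbon. Now the labels. C5 carries the fluorophenyl group and is bonded to N7. N7 is bonded to N4, and N4 to C8, which carries a hydrogen. On the alkyne, C9 carries the cyclopropyl group and C6 carries the hydrogen. The right side tells us what has to happen. Two bonds form, C5-C6 and C8-C9. Two bonds break, C5-N7 and N4-C8. N4 and N7 leave as dinitrogen, and the new ring holds C6 and C9 where N7 and N4 stood.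

As drawn, from left to right, this step is a Diels-Alder reaction of a triazine or pyridazine with an alkyne in which dinitrogen leaves in the same kinetic step. From the saddle point the path followed at this level leads down to the aromatic ring and dinitrogen; at the bicyclic adduct's geometry, far below the saddle point, it crosses a nearly flat shelf, falling only a little, without stopping at a minimum: on this path cycloaddition and loss of dinitrogen are one step.

That leaves us two things to ask of the path: where its saddle point lies, and in what sequence these four bonds move. We fix our terms before any numbers go on the board. Bond orders are Wiberg bond orders in the IAO basis. For the numbers themselves, energies are given in electronic energy at B3LYP-D3(BJ)/def2-SVP in the gas phase and a barrier is counted from the complex of the two partners, unless something else is named.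

Our eyes go to C5 and C8 in the ring, and to C6 and C9 on the alkyne. 1% into the stretch of the path in which the bonds change, the electronic energy at B3LYP-D3(BJ)/def2-SVP in the gas phase stands at 18.0 kcal/mol above the complex of the two partners; C5-C6 is 2.46 Å long (bond order 0.09), C8-C9 is 2.51 Å long (0.08), C5-N7 is 1.36 Å long (1.33), N4-C8 is 1.34 Å long (1.42).

Where does the transition state lie? The transition state comes at 14% of the stretch of the path in which the bonds change. The calculation gives a barrier of 26.7 kcal/mol at B3LYP-D3(BJ)/def2-SVP in the gas phase, in electronic energy, above the complex of the two partners. Beside it stands a barrier of 27.8 kcal/mol at ωB97M-V/def2-TZVP//B3LYP-D3(BJ)/def2-SVP in the gas phase, in electronic energy, above the complex of the two partners.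

At that saddle point we take the bonds in pairs. Which of the two new bonds has come further? C5-C6 and C8-C9 are about equally far along at the transition state. And how do the two breaking bonds, C5-N7 and N4-C8, stand against each other? C5-N7 and N4-C8 are about equally far along at the transition state. How far have all four come at that point? Early or late is judged here by the bond orders: on average the four forming and breaking bonds have come 20% of their way at the transition state (early under 40%, late over 60%), which makes it early; the place on the way, in per cent of the stretch, is a second measure.

Now we follow the whole stretch. Do the bonds change together or one after the other? Along the path C5-C6 and C8-C9 change together, and along the path N4-C8 and C5-N7 change together. How do C5-N7 and N4-C8 stand against the two new bonds along the path? Along the path C5-C6 changes before C5-N7, and along the path N4-C8 lags behind C8-C9. Where on the stretch does each bond reach the middle of its change? C5-C6 reaches half of its change at 23% of the stretch of the path in which the bonds change, and C8-C9 reaches half of its change at 24% of that stretch. C5-N7 reaches half of its change at 73% of that stretch, and N4-C8 reaches half of its change at 72% of that stretch. The path runs in two stages through a single transition state, with no minimum between them.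

Back on the board, we look again at C5-N7 and N4-C8, with C5-C6 and C8-C9 beside them. 75% into the stretch of the path in which the bonds change, the electronic energy at B3LYP-D3(BJ)/def2-SVP in the gas phase stands at 20.8 kcal/mol below the complex of the two partners; C5-C6 is 1.48 Å long (bond order 1.08), C8-C9 is 1.48 Å long (1.07), C5-N7 is 1.75 Å long (0.63), N4-C8 is 1.72 Å long (0.67). At 75% of that stretch the path is not yet at its end: the energy there lies 76.1 kcal/mol above the minimum at the product end of the path. For the whole step we have a reaction energy of -96.9 kcal/mol at B3LYP-D3(BJ)/def2-SVP in the gas phase, in electronic energy, between the minima at the two ends of the path.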